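The forecaster's first thought on seeing `C(O[C@H]1[C@@H]([C@:3](CO1)([CH2:5]O)[O:4][C:6](=[O:7])C)O)[C@@H]1[C@@H](O)[C@H](O)[C@@H](O)[C@H](Oc2ccc(O)c(c2)C(OC)=O)O1>>Oc1ccc(O[C@H]2[C@@H]([C@@H](O)[C@@H]([C@H](O2)CO[C@H]2[C@@H](/[C:3](=[CH:5]\O)CO2)O)O)O)cc1C(=O)OC.[OH:7][C:6](C)=[O:4]` was that O7 should reach over to H5 on C5 in one concerted event. The drawing shows a loss of acetic acid from an acetate.

What does the drawing itself show? C3 is a ring carbon. It bears O4 of the acetate and the hydroxymethyl carbon C5. C6 is the carbonyl carbon of the acetate, and O7 is its carbonyl oxygen. C5 bears the hydroxyl group and H5. O7-H5 forms. C3-O4 and C5-H5 break. C3-C5 and O4-C6 turn into double bonds, and C6-O7 drops to a single bond.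

How high should the barrier be? The forecaster pictured C3-O4 stretching well ahead of the hydrogen transfer. That picture should give C3 cationic character and the departing acetate anionic character. A tertiary centre would normally lower the barrier on that account. The forecaster reasoned that the oxygen functions around C3 would oppose positive charge, and it expected much of the tertiary advantage to be lost. The hydroxyl on C5 was thought to give some help by making the new double bond an electron-rich enol. The forecaster judged that an energy without zero-point correction should stand above a corrected one for a hydrogen transfer.

How far should the two breaking bonds stretch? The forecaster expected a tertiary but deactivated centre to stretch C3-O4 strongly at the saddle point. C5-H5 should be moderately stretched, with H5 closer to carbon or near the centre of the transfer. The forecaster reasoned that the hydrogen transfer would stay behind the heavy-atom cleavage.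

How high is the step in the calculation? The neural network potential OrbMol v2 produced the geometries and energies. The potential was trained to match ωB97M-V in def2-TZVPD. Electronic energies were corrected by a small network trained on related steps at the potential's target DFT level. Values are gas-phase electronic energy, counted from the starting minimum. The step has a reaction energy of -1.0 kcal/mol from start to end of the path, with the products still together as one complex. The climb to the saddle point gives a barrier that comes to 46.6 kcal/mol. The blind forecast of 44.0 kcal/mol for the barrier came out 2.6 kcal/mol too low. The path began from a single starting conformer.

What happens at C3? Bond orders are of Wiberg's kind, by GFN2-xTB. The reactant has C3-O4 measuring 1.45 Å at the reactant end of the path, and the saddle point shows a C3-O4 distance of 2.27 Å in the transition structure. The guess of 2.20 Å for C3-O4 lay 0.07 Å too short. The same bond carries a C3-O4 bond order of 0.17.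

What of the acetate group? Its two carbon-oxygen bonds appear at the saddle point with a C6-O7 bond order of 1.46 and an O4-C6 bond order of 1.45. Between the ring carbon and the hydroxymethyl carbon the calculation finds a C3-C5 bond order of 1.31.

Where does the hydrogen stand on the receiving side? The saddle point has an O7-H5 separation of 1.50 Å at the saddle point and an O7-H5 bond order of 0.24. The product side has O7-H5 of length 0.98 Å at the product end of the path.

And the carbon that gives up its hydrogen? At the saddle point this bond carries a C5-H5 bond order of 0.56 at the transition state. The reactant has C5-H5 at 1.09 Å at the reactant end of the path, and the saddle point shows a C5-H5 distance of 1.22 Å at the saddle point. The forecast of 1.27 Å for C5-H5 proved 0.05 Å too long. The electronic energies hold no zero-point energy, while a hydrogen moves in this step. Not drawn is a hydrogen bond at all three points, from a hydroxyl hydrogen to O4.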